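In the step `C[C:1](C)=[C:4]=O.c1coc([C:3]#[CH:2])c1>>C[C:1]1(C)[C:4](=O)[C:3](c2ccco2)=[CH:2]1`, which bonds change, what does each reacting atom carry, and where does the barrier of this step stand among those of its class? As drawn, from left to right, this step is a [2+2] cycloaddition of a ketene with an alkyne to a cyclobutenone.

Two bonds have to be made, C1-C2 and C4-C3, and none has to be broken outright: C1-C4 drops to a single bond and C3-C2 drops to a double bond. The ketene `C[C:1](C)=[C:4]=O` is a chain of C1, C4 and the carbonyl oxygen, joined by two adjacent double bonds. C1 carries two methyl groups and no hydrogen. C4 carries nothing beyond C1 and the oxygen. The alkyne `[CH:2]#[C:3]c1ccco1` has its triple bond between C2 and C3, at the end of the molecule. C2 is the terminal carbon and carries one hydrogen. C3 carries a furan ring, attached through the ring carbon next to the ring oxygen. That ring has five atoms, four carbons and one oxygen, and none of them belongs to a bond that changes. All the species are neutral as drawn, and the product holds every atom of both reactants.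

New in the product `C[C:1]1(C)[CH:2]=[C:3](c2ccco2)[C:4]1=O` is a four-membered carbon ring made of C1, C2, C3 and C4. C1 is now a saturated ring carbon bearing its two methyl groups, and C4 is a ring ketone carbon. C2 and C3 are the two alkene carbons of the ring, with the hydrogen on C2 and the furan ring on C3.

Both barriers are electronic energies in the gas phase, counted from the separated molecules, on geometries from B3LYP-D3(BJ)/def2-SVP. From B3LYP-D3(BJ)/def2-SVP to B3LYP-D3(BJ)/def2-TZVP this step's barrier goes from 23.0 kcal/mol to 25.6 kcal/mol: by +2.6 kcal/mol. Over 33 steps of the class, computed alike, that change has a median of +2.9 kcal/mol; its middle eight tenths run from +2.2 kcal/mol to +3.8 kcal/mol: this step lies inside that span. What to allow for on a next step of this class computed alike: 0.9 kcal/mol around the barrier at B3LYP-D3(BJ)/def2-SVP with the class's median added, as in eight of ten or more of these steps. On this step itself 23.0 kcal/mol with the median added gives 25.9 kcal/mol, 0.3 kcal/mol from the 25.6 kcal/mol at B3LYP-D3(BJ)/def2-TZVP: within that allowance; without the median added the miss is 2.6 kcal/mol; this step is itself among the 33 steps counted.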